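With a step like this, I start by asking which bonds have to be made and which have to be broken, by atom label, in the reaction as drawn: `CC(C)(C)O[C:9](C)(C)[C:7](=O)[N:6]=[N+:8]=[N-:4]>>CC(C)(C)O[C:9](C)(C)[N:6]=[C:7]=O.[N:8]#[N:4]`. The step drawn here, read from left to right, is a Curtius rearrangement. The drawing has one bond to make, C9-N6, and two to break, C9-C7 and N6-N8. The left side is a single molecule, the acyl azide `CC(C)(C)O[C:9](C)(C)[C:7](=O)[N:6]=[N+:8]=[N-:4]`. Its carbonyl carbon C7 is bonded to its oxygen, to C9 and to N6, and the azide chain runs from N6 through N8 to N4, with a formal plus charge on N8 and a formal minus charge on N4. C9 carries two methyl groups and the oxygen of a tert-butoxy group, and its remaining bond goes to C7. The right side has two molecules. The first is the isocyanate `CC(C)(C)O[C:9](C)(C)[N:6]=[C:7]=O`, in which N6 is bonded to C9 and doubly bonded to C7, and C7 is doubly bonded to its oxygen. The second is the nitrogen molecule `[N:8]#[N:4]`, made of N8 and N4. C9 passes from C7 to N6. C7-N6 rises to a double bond. N8-N4 is drawn double in the azide and triple in the nitrogen molecule. Neither product carries a formal charge.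

The comparison is of electronic energies in the gas phase; reaction energies are differences between the separate, relaxed molecules of the two sides; only the level of the energy changes: the geometries are those of B3LYP-D3(BJ)/def2-SVP. From B3LYP/def2-SVP to B3LYP-D3(BJ)/def2-SVP this step's reaction energy goes from -53.0 kcal/mol to -49.2 kcal/mol, a shift of +3.8 kcal/mol. In this class, with 224 steps counted, the shift has a median of +3.2 kcal/mol, eight of ten from +2.4 kcal/mol to +3.8 kcal/mol; this step is among those counted and lies at the upper end of that span. On a further step of the class, the estimate of the reaction energy at B3LYP-D3(BJ)/def2-SVP is the value at B3LYP/def2-SVP plus 3.2 kcal/mol, give or take 0.8 kcal/mol (how far the span above reaches from its median); that margin is on the change of level alone. For this step the rule yields -53.0 kcal/mol plus 3.2 kcal/mol, that is -49.8 kcal/mol, where B3LYP-D3(BJ)/def2-SVP gives -49.2 kcal/mol; 0.6 kcal/mol apart, inside the margin. With the geometries unchanged, a better level, ωB97M-V/def2-TZVP, gives this step a reaction energy of -58.8 kcal/mol.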